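How high is the barrier of this step, `c1cccc2c1C(=O)N(C[CH:9]=[CH2:8])c1[c:2]c(cc(S(N)(=O)=O)c1S2)C(=O)OC>>c1cccc2C(=O)N3C[C@H:9]([c:2]4c(C(OC)=O)cc(c(c43)Sc12)S(N)(=O)=O)[CH2:8]`, and how long is the forming bond at its transition state?

Begin with what the drawing shows. C2 is the radical carbon of the benzene ring. One neighbour of C2 carries the ester group, and the other carries a nitrogen. That nitrogen bears the allyl group, whose methylene carbon is joined to C9, and C9 is double-bonded to the terminal carbon C8. The same nitrogen also bears a carbonyl group and belongs to a seven-membered ring that holds a sulfur atom. One bond forms, C9-C2, and C8-C9 becomes a single bond.

The step is an attack of an aryl radical on an allyl group that makes a five-membered ring.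

The forecaster reasoned that an aryl radical should be very reactive. It expected the change of the alkene pi bond into a carbon-carbon single bond to release much energy, so the transition state should be early, with a long forming bond. The forecaster argued that the free energy cost would mostly reflect freezing the allyl rotors. It expected the folded tricyclic frame to resist the reach of the allyl arm, and that resistance should raise the barrier slightly and constrain the transition state.

Now look at the geometry. The transition state has C9-C2 at 2.32 Å in the transition structure. The forecast of 2.27 Å for C9-C2 was 0.05 Å too short. Turning to the alkene bond, the reactant has C8-C9 at 1.33 Å at the reactant end, and the transition state has a C8-C9 distance of 1.34 Å at the saddle point. The product has C9-C2 of length 1.52 Å at the product end of the path and a C8-C9 distance of 1.48 Å at the path's end.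

Now for the height of the barrier: counting starts at the minimum on the reactant side, in gas-phase free energy (298 K and 1 atm, Grimme's treatment of low modes). A neural network potential named OrbMol v2 provided the geometries and energies. This step has a barrier that comes to 1.3 kcal/mol. The blind guess of 7.5 kcal/mol for the barrier turned out 6.2 kcal/mol too high. For the step as a whole, the computation shows a reaction energy of -33.0 kcal/mol from start to end of the path. The barrier is that of one initial conformer. The potential was fitted to ωB97M-V with def2-TZVPD.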